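`C/[N:8]=[CH:5]/[CH:9]=[CH:7]\[O:1][C:4](=O)c1ccncc1>>C[N:8](/[CH:5]=[CH:9]\[CH:7]=[O:1])[C:4](=O)c1ccncc1`

`C[Si](C)(C)C[C:4](=O)[O:1]/[CH:7]=[CH:9]\[CH:5]=[N:8]\C>>C[Si](C)(C)C[C:4](=O)[N:8](C)/[CH:5]=[CH:9]\[CH:7]=[O:1]`

The two reactions drawn here belong to one class: read from left to right, each is a 1,5-shift of an acyl group from oxygen to nitrogen.

Both reactions share one chain and one acyl transfer. In the 4-pyridyl member and the (trimethylsilyl)methyl member alike, the reactant carries a methyl group on N8; N8 is double-bonded to C5, C5 is singly bonded to C9, C9 is double-bonded to C7, and C7 is bonded to the ester oxygen O1. O1 is in turn bonded to the carbonyl carbon C4, whose own carbonyl oxygen bears no label. Each reactant is an imine at one end of the chain and an enol ester at the other. In both reactions the new bond N8-C4 forms and O1-C4 breaks. Along the chain, N8-C5 drops to a single bond, C5-C9 rises to a double bond, C9-C7 drops to a single bond and C7-O1 rises to a double bond. The one group that is changed sits on C4, an atom that gains one bond and loses another: a 4-pyridyl ring in the 4-pyridyl member, and a methylene carrying a trimethylsilyl group in the (trimethylsilyl)methyl member. Each product is a tertiary amide at N8, which keeps its methyl group, and an aldehyde at C7.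

For either member a barrier is the height above the reactant at its lowest located minimum; the geometries come from B3LYP-D3(BJ)/def2-SVP for both kinds of energy, the harmonic frequencies from the same level; two barriers that lie 1.0 kcal/mol or less apart count as too close to call; the level B3LYP-D3(BJ)/def2-SVP and the gas phase hold for every barrier here; the free energies are for 298.15 K, each molecule taken as an ideal gas at 1 atm.

In electronic energy the calculation gives 11.4 kcal/mol for the 4-pyridyl member and 13.7 kcal/mol for the (trimethylsilyl)methyl member; the 4-pyridyl member's is the lower by 2.3 kcal/mol.

In free energy one finds a barrier of 13.2 kcal/mol for the 4-pyridyl member and of 15.9 kcal/mol for the (trimethylsilyl)methyl member; the 4-pyridyl member's is the lower by 2.7 kcal/mol.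

Between electronic energy and free energy the two barriers move by +1.8 kcal/mol (the 4-pyridyl member) and +2.2 kcal/mol (the (trimethylsilyl)methyl member); the (trimethylsilyl)methyl member's barrier less the 4-pyridyl member's makes a gap of +2.3 kcal/mol before the change and of +2.7 kcal/mol after, a move of 0.4 kcal/mol.

Taking the counted pairs of the class together, 171 pairs of 150 reactions, the same change of the kind of energy moves a barrier by 2.2 kcal/mol in the median and a pair's gap by 0.4 kcal/mol, sizes without sign; eight of ten gaps move by 1.0 kcal/mol or less; of the 104 pairs whose gap is called in electronic energy, the order is kept in free energy by 93, turned round by none and too close to call for 11; the count holds this pair too.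

Turning to a further pair of the class, the gap in free energy is estimated as the gap in electronic energy, plus or minus 1.0 kcal/mol in eight cases of ten; the barriers themselves move at least twice as far: 2.2 kcal/mol in the median against 0.4 kcal/mol; how true the harmonic treatment is lies outside these numbers.

With 0.4 kcal/mol, the move of this pair's gap lies within the 1.0 kcal/mol that eight of ten keep; the order of the two holds, with the 4-pyridyl member the lower in electronic energy as in free energy.

How often such an estimate holds was counted on some computed cases of the class; for further cases it may hold less often.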